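Start with the drawing, `[H]/N=[C:4](\[N:2]=[CH2:6])[N:1](C)N`, and look at what sits on the reacting atoms. N1 carries a methyl group and an amino group, and it is bonded to C4. C4 also holds an imino group, the nitrogen with a single hydrogen, and it is bonded to N2. N2 in turn is doubly bonded to C6, a terminal methylene carbon. So you have a chain of four atoms, N1, C4, N2, C6, with N1 at one end and C6 at the other.

What has to happen to reach `[H]/N=[C:4]1\[N-:2][CH2:6][N@@+:1]1(C)N`? The N1-C6 bond forms. The bond C6-N2 drops to a single bond. In the product as drawn, N1 has four substituents and a positive formal charge, and N2 has a negative one. At the saddle point the reacting atoms form a ring of four atoms.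

Now you need an energy, and an energy needs a convention. Here it is: barriers are counted from the minimum at the reactant end of the path; unless something else is named they are given in electronic energy, in the gas phase, at B3LYP-D3(BJ)/def2-SVP. The saddle point and the minima on both sides were optimised at that level, and every other level is a single point on those geometries.

What do you want to know, then? How high is the barrier, and how much does the number move when the level changes?

Take the shifts one level after another. Leaving the basis set as it is, going from B3LYP-D3(BJ)/def2-SVP to B3LYP/def2-SVP//B3LYP-D3(BJ)/def2-SVP, in electronic energy in the gas phase, moves the barrier, counted from the minimum at the reactant end of the path, by 0.8 kcal/mol, which counts as about the same. Next, going from B3LYP-D3(BJ)/def2-SVP to M06-2X/def2-TZVP//B3LYP-D3(BJ)/def2-SVP, in electronic energy in the gas phase, moves the barrier, counted from the minimum at the reactant end of the path, by 0.1 kcal/mol, which counts as about the same. And for the remaining level, going from B3LYP-D3(BJ)/def2-SVP to ωB97M-V/def2-TZVP//B3LYP-D3(BJ)/def2-SVP, in electronic energy in the gas phase, moves the barrier, counted from the minimum at the reactant end of the path, by 0.7 kcal/mol, which counts as about the same.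

And the barriers themselves? The calculation gives them in the same order of levels: the barrier in electronic energy above the minimum at the reactant end of the path in the gas phase, always with the saddle point and the minima on both sides as optimised at B3LYP-D3(BJ)/def2-SVP, comes to 42.9 kcal/mol at B3LYP-D3(BJ)/def2-SVP, 43.7 kcal/mol at B3LYP/def2-SVP, 43.0 kcal/mol at M06-2X/def2-TZVP and 42.1 kcal/mol at ωB97M-V/def2-TZVP.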